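`O=C(C(F)(F)F)[C@@H:9]1[CH2:5][C@@H:2]2[CH:8]=[CH:4][C@H:3]1[CH:1]=[CH:10]2>>O=C(C(F)(F)F)[CH:9]=[CH2:5].[cH:2]1[cH:8][cH:4][cH:3][cH:1][cH:10]1`

`CCC[C@H:9]1[CH2:5][C@H:2]2[CH:8]=[CH:4][C@@H:3]1[CH:1]=[CH:10]2>>CCC[CH:9]=[CH2:5].[cH:2]1[cH:8][cH:4][cH:3][cH:1][cH:10]1`

Each of the two reactions drawn here, read from left to right, is a retro-Diels-Alder loss of an alkene from a bicyclooctadiene to an arene.

One change separates the two: the group on C9. The trifluoroacetyl member has a trifluoroacetyl group there, a carbonyl carbon bonded to C9 and carrying a trifluoromethyl group. The propyl member has a straight three-carbon chain in that position.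

The rest of the skeleton is shared. Each reactant is a bicyclooctadiene with bridgeheads C2 and C3, joined by three bridges of two carbons each: C8=C4, C1=C10 and the saturated C5-C9 bridge. C5 is a methylene carbon, and C9 carries one hydrogen plus the varied group.

In both reactions two bonds break, C2-C5 and C3-C9, and no new bond forms between separate atoms. C9-C5 rises to a double bond. The varied group therefore sits directly on a reacting atom: C9 loses its bond to C3, and the group stays attached to C9 throughout.

Each reaction gives two products. The ring atoms C2, C8, C4, C3, C1 and C10 leave as benzene, and the C5-C9 bridge leaves as a terminal alkene with C5 as its methylene end. That alkene carries the trifluoroacetyl group in the trifluoroacetyl member and the propyl group in the propyl member.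

The kind of energy and the medium stay the same throughout: electronic energy, in the gas phase; one set of geometries, from B3LYP-D3(BJ)/def2-SVP, serves both levels; the two barriers have one kind of zero: the reactant at its lowest located minimum; which barrier is the lower is said only for gaps over 1.0 kcal/mol.

At B3LYP-D3(BJ)/def2-SVP, the trifluoroacetyl member has a barrier of 18.2 kcal/mol and the propyl member one of 28.2 kcal/mol; between the two lies a gap of 10.0 kcal/mol, the trifluoroacetyl member being the lower.

At ωB97M-V/def2-TZVP one finds a barrier of 26.8 kcal/mol for the trifluoroacetyl member and of 35.1 kcal/mol for the propyl member: the trifluoroacetyl member has the lower one, by 8.3 kcal/mol.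

The change from B3LYP-D3(BJ)/def2-SVP to ωB97M-V/def2-TZVP moves the trifluoroacetyl member's barrier by +8.6 kcal/mol and the propyl member's by +6.9 kcal/mol; the gap between the two, counted as the propyl member's barrier less the trifluoroacetyl member's, changes from +10.0 kcal/mol to +8.3 kcal/mol, by 1.7 kcal/mol.

With 86 pairs of 83 reactions of this class counted, 6.7 kcal/mol is the median size of a barrier's move and 0.3 kcal/mol that of a gap's; eight of ten gaps move by 0.9 kcal/mol or less; counted over the 35 pairs whose gap is called at B3LYP-D3(BJ)/def2-SVP: the same order at ωB97M-V/def2-TZVP in 34, the other order in none, too close to call in 1; this pair is one of those counted.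

For a further pair of this class, the gap at B3LYP-D3(BJ)/def2-SVP stands for the gap at ωB97M-V/def2-TZVP, give or take 0.9 kcal/mol in eight cases of ten; against a gap's 0.3 kcal/mol, a barrier's own median move is 6.7 kcal/mol: twice as much or more; how true either level is lies outside these numbers.

Here the gap moves by 1.7 kcal/mol and so lies beyond the 0.9 kcal/mol that eight of ten keep; the pair's order holds: the trifluoroacetyl member has the lower barrier at B3LYP-D3(BJ)/def2-SVP and at ωB97M-V/def2-TZVP.

How often such an estimate holds was counted on some computed cases of the class; for further cases it may hold less often.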